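`CO/[CH:7]=[CH:4]/[CH:1]=[CH2:9].O=C1C=CC(=O)[CH:3]=[C:6]1Cl`

Six reacting atoms make up the ring in which the bonds change: C9, C1, C4 and C7 from one molecule, C3 and C6 from the other. The reaction as drawn: `CO/[CH:7]=[CH:4]/[CH:1]=[CH2:9].O=C1C=CC(=O)[CH:3]=[C:6]1Cl>>CO[C@@H:7]1[CH:4]=[CH:1][CH2:9][C@:6]2(Cl)C(=O)C=CC(=O)[C@H:3]12`. As drawn, from left to right, this step is a Diels-Alder reaction. One partner is a chain of four carbons, with a methoxy group on C7. The other is a six-membered ring with two carbonyl groups and a chlorine. C6 holds the chlorine, and C3 is its neighbour in the ring. C9-C6 and C7-C3 are the new bonds. C1-C4 rises to a double bond, while C9-C1, C4-C7 and C6-C3 each drop to a single bond. The saddle point is endo.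

How high is that saddle point? And which quantity is meant when somebody says "the barrier" of this one point? What follows is electronic energy at ωB97M-V/def2-TZVP on geometries from B3LYP-D3(BJ)/def2-SVP in the gas phase wherever nothing else is named, with each barrier counted from the separated molecules. On that footing the calculation has a 12.1 kcal/mol barrier above the separated molecules, in electronic energy at ωB97M-V/def2-TZVP//B3LYP-D3(BJ)/def2-SVP in the gas phase. Zero-point energy comes in next, with a 13.5 kcal/mol barrier above the separated molecules, in electronic energy with zero-point energy at ωB97M-V/def2-TZVP//B3LYP-D3(BJ)/def2-SVP in the gas phase. Enthalpy is the next kind, and here the step has a 12.8 kcal/mol barrier above the separated molecules, in enthalpy at ωB97M-V/def2-TZVP//B3LYP-D3(BJ)/def2-SVP in the gas phase.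

The free energy of activation is the difference in free energy between the transition state and the separated reactants at a stated temperature and standard state. Harmonic free energy comes out as a 27.7 kcal/mol barrier above the separated molecules, in free energy (harmonic, 1 atm) at ωB97M-V/def2-TZVP//B3LYP-D3(BJ)/def2-SVP in the gas phase. Grimme's handling of the low modes gives a 28.1 kcal/mol barrier above the separated molecules, in free energy (low modes after Grimme, 1 atm) at ωB97M-V/def2-TZVP//B3LYP-D3(BJ)/def2-SVP in the gas phase. Changing the standard state gives a 25.8 kcal/mol barrier above the separated molecules, in free energy (harmonic, 1 M) at ωB97M-V/def2-TZVP//B3LYP-D3(BJ)/def2-SVP in the gas phase. With the low modes after Grimme, that same standard state gives a 26.2 kcal/mol barrier above the separated molecules, in free energy (low modes after Grimme, 1 M) at ωB97M-V/def2-TZVP//B3LYP-D3(BJ)/def2-SVP in the gas phase.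

Now keep the geometries and swap the method. On the geometries optimised at B3LYP-D3(BJ)/def2-SVP, the saddle point's and those of the minima on both sides, the barrier in electronic energy above the separated molecules in the gas phase comes to 4.8 kcal/mol at B3LYP-D3(BJ)/def2-SVP, 8.6 kcal/mol at M06-2X/6-311+G(d,p), 2.5 kcal/mol at PBE0-D3(BJ)/def2-SVP, 9.1 kcal/mol at ωB97X-D/def2-SVP and 12.1 kcal/mol at ωB97M-V/def2-TZVP. Taking the geometry's own level as the reference, from B3LYP-D3(BJ)/def2-SVP to M06-2X/6-311+G(d,p)//B3LYP-D3(BJ)/def2-SVP the barrier, counted from the separated molecules, rises by 3.8 kcal/mol; both barriers are in electronic energy in the gas phase. On the same reference, from B3LYP-D3(BJ)/def2-SVP to PBE0-D3(BJ)/def2-SVP//B3LYP-D3(BJ)/def2-SVP the barrier, counted from the separated molecules, falls by 2.3 kcal/mol; both barriers are in electronic energy in the gas phase. One more comparison of this sort: from B3LYP-D3(BJ)/def2-SVP to ωB97X-D/def2-SVP//B3LYP-D3(BJ)/def2-SVP the barrier, counted from the separated molecules, rises by 4.3 kcal/mol; both barriers are in electronic energy in the gas phase.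

Continuum media come last, four settings in turn. The barrier, counted from the separated molecules, falls by 1.6 kcal/mol on the way from the gas phase into a conductor-like polarizable continuum model of acetonitrile, at B3LYP-D3(BJ)/def2-SVP, in electronic energy. With the second model of that medium, the barrier, counted from the separated molecules, moves by 0.9 kcal/mol, which counts as about the same, on the way from the gas phase into the SMD (solvation model based on density) continuum model of acetonitrile, at B3LYP-D3(BJ)/def2-SVP, in electronic energy. Switching medium, the barrier, counted from the separated molecules, moves by 0.8 kcal/mol, which counts as about the same, on the way from the gas phase into a conductor-like polarizable continuum model of toluene, at B3LYP-D3(BJ)/def2-SVP, in electronic energy. With the remaining model, the barrier, counted from the separated molecules, moves by 0.5 kcal/mol, which counts as about the same, on the way from the gas phase into the SMD (solvation model based on density) continuum model of toluene, at B3LYP-D3(BJ)/def2-SVP, in electronic energy.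

Where does the step lead? The path ends with a -31.2 kcal/mol reaction energy between the minima at the two ends of the path, in electronic energy at B3LYP-D3(BJ)/def2-SVP in the gas phase. The step also has a -38.1 kcal/mol reaction energy between the minima at the two ends of the path, in electronic energy at ωB97M-V/def2-TZVP//B3LYP-D3(BJ)/def2-SVP in the gas phase.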